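`COC(=O)[C:1]1=[N:9][C@H:2](C)[CH2:5]1`

What becomes of the bonds C5-C2, C5-C1, N9-C2 and C1-N9 in `COC(=O)[C:1]1=[N:9][C@H:2](C)[CH2:5]1>>COC(=O)[C:1](/[N:9]=[CH:2]/C)=[CH2:5]`?

As drawn, from left to right, this step is a four-electron ring opening of a 1-azetine.

What does the reactant hold? The reactant `COC(=O)[C:1]1=[N:9][C@H:2](C)[CH2:5]1` has a four-membered ring. Its ring atoms, in order, are C1, N9, C2 and C5. C1 and N9 share the one double bond of the ring, while N9-C2, C5-C2 and C5-C1 are single bonds.

What sits at each of these atoms? C1 bears the methyl ester group, attached through the carbonyl carbon. N9 carries neither a hydrogen nor a substituent. C2 bears a methyl group and one hydrogen, and it is the stereocentre of the reactant. C5 is a methylene group, with two hydrogens.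

Where does the ring open? C5-C2 breaks, and this is the one bond that is lost. No pair of atoms that stands apart in the reactant becomes bonded.

What happens to the other three bonds? C5-C1 rises to a double bond. N9-C2 rises to a double bond as well. C1-N9 drops to a single bond.

What is new in the product? The product `[CH2:5]=[C:1](/[N:9]=[CH:2]/C)C(=O)OC` is an open chain with two new double bonds. C5 is now a terminal methylene on C1, which still bears the ester group. C2, with its methyl group and hydrogen, is now the imine carbon on N9, and the product has no stereocentre.

On geometries from B3LYP-D3(BJ)/def2-SVP throughout: electronic energies in the gas phase, with barriers from the reactant at its lowest located minimum. -0.2 kcal/mol: by so much this step's barrier moves from B3LYP/def2-SVP, 31.0 kcal/mol, to B3LYP-D3(BJ)/def2-SVP, 30.8 kcal/mol. Eight of ten of the 328 steps of its class computed alike show a move between -1.3 kcal/mol and +0.3 kcal/mol, with a median of -0.3 kcal/mol: this step lies inside that span. The class's median move, -0.3 kcal/mol, is small: what counts on a next step of this class computed alike is the allowance: the barrier at B3LYP/def2-SVP with the median added came within 1.0 kcal/mol of the barrier at B3LYP-D3(BJ)/def2-SVP in eight of ten or more of these steps. For this step too the sum came within the allowance: 30.7 kcal/mol, 0.1 kcal/mol from its barrier at B3LYP-D3(BJ)/def2-SVP.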